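`CC(C)C[C:5](/[CH:7]=[CH:9]\[O:1][C:4](C)=O)=[O:3]`

Question: how high is the barrier of the step below at each level of theory applied to it, and by how much does each of these barriers differ from the barrier at the level of the geometry?

C4 is the carbonyl carbon of an acetyl group: it carries a methyl group and its own carbonyl oxygen, and it sits on O1. O1 is bonded to C9, one carbon of the C7-C9 double bond. C7 is bonded to C5, which carries the carbonyl oxygen O3 and an isobutyl group. The step as drawn is `CC(C)C[C:5](/[CH:7]=[CH:9]\[O:1][C:4](C)=O)=[O:3]>>CC(C)C/[C:5](=[CH:7]/[CH:9]=[O:1])[O:3][C:4](C)=O`. In it, O3-C4 forms and O1-C4 breaks, so the acetyl group passes from O1 to O3. C5-C7 rises to a double bond and C9-O1 rises to a double bond, while O3-C5 drops to a single bond and C7-C9 drops to a single bond. The step drawn here, read from left to right, is a 1,5-shift of an acyl group between the two oxygens of an enol ester of a 1,3-dicarbonyl compound.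

The saddle point and the minima on both sides were optimised at B3LYP-D3(BJ)/def2-SVP, and every other level is a single point on those geometries. Two questions are open. How high is the barrier at each level? What does each level give for the reaction energy? Barriers are counted from the reactant at its lowest located minimum; unless something else is named they are given in electronic energy, in the gas phase, at B3LYP-D3(BJ)/def2-SVP.

The level of the geometry gives a barrier in electronic energy above the reactant at its lowest located minimum at B3LYP-D3(BJ)/def2-SVP in the gas phase that comes to 14.3 kcal/mol. The first single point gives a barrier in electronic energy above the reactant at its lowest located minimum at M06-2X/def2-TZVP//B3LYP-D3(BJ)/def2-SVP in the gas phase that comes to 19.2 kcal/mol. Next comes a barrier in electronic energy above the reactant at its lowest located minimum at ωB97X-D/def2-SVP//B3LYP-D3(BJ)/def2-SVP in the gas phase that comes to 17.1 kcal/mol. The last of the series is a barrier in electronic energy above the reactant at its lowest located minimum at ωB97X-D/def2-TZVP//B3LYP-D3(BJ)/def2-SVP in the gas phase that comes to 18.0 kcal/mol.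

Now the reaction energies, in the same order of levels. The step from reactant to product has a 1.0 kcal/mol reaction energy in electronic energy between the reactant and the product, each at its lowest located minimum at B3LYP-D3(BJ)/def2-SVP in the gas phase. The first single point gives a 2.4 kcal/mol reaction energy in electronic energy between the reactant and the product, each at its lowest located minimum at M06-2X/def2-TZVP//B3LYP-D3(BJ)/def2-SVP in the gas phase. Next comes a 1.3 kcal/mol reaction energy in electronic energy between the reactant and the product, each at its lowest located minimum at ωB97X-D/def2-SVP//B3LYP-D3(BJ)/def2-SVP in the gas phase. The series closes with a 2.6 kcal/mol reaction energy in electronic energy between the reactant and the product, each at its lowest located minimum at ωB97X-D/def2-TZVP//B3LYP-D3(BJ)/def2-SVP in the gas phase.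

That leaves the shifts of the barrier against the level of the geometry, again in the same order. From B3LYP-D3(BJ)/def2-SVP to M06-2X/def2-TZVP//B3LYP-D3(BJ)/def2-SVP the barrier, counted from the reactant at its lowest located minimum, rises by 4.9 kcal/mol; both barriers are in electronic energy in the gas phase. Next, from B3LYP-D3(BJ)/def2-SVP to ωB97X-D/def2-SVP//B3LYP-D3(BJ)/def2-SVP the barrier, counted from the reactant at its lowest located minimum, rises by 2.8 kcal/mol; both barriers are in electronic energy in the gas phase. Finally, from B3LYP-D3(BJ)/def2-SVP to ωB97X-D/def2-TZVP//B3LYP-D3(BJ)/def2-SVP the barrier, counted from the reactant at its lowest located minimum, rises by 3.7 kcal/mol; both barriers are in electronic energy in the gas phase.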